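Student: How do I work out what this rearrangement does at its saddle point, and how high does the barrier stand?

Here is the problem in full. Take the reaction `O=[CH:2]CC(O)[C:6](=O)[CH2:1]O>>O=[C:2](CC(O)[CH:6]=O)[CH2:1]O`, in which a single molecule gives a single molecule. For the convention, the level is B3LYP-D3/TZVP in the gas phase and the energies are given in electronic energy, unless something else is named; a barrier is counted from the reactant as the data set optimised it on its own. Bond orders and charges are ours, at B3LYP-D3(BJ)/def2-SVP on the geometries of the RGD1 data set; the energies are that set's own, at B3LYP-D3/TZVP; the set assigned the saddle point to this reaction with a trained classifier, and it reports no path followed from it at a DFT level. How high is the barrier, and which of C1-C6 and C6-H2 is further along at the transition state?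

Let us read the structures. In the reactant `O=[CH:2]CC(O)[C:6](=O)[CH2:1]O`, C2 is an aldehyde carbon that bears H2. C6 is a ketone carbon, and it holds the hydroxymethyl carbon C1. Between the two carbonyl carbons lie a methylene group and a carbon with a hydroxyl group, and this chain is the same on both sides. In the product `O=[CH:6]C(O)C[C:2](=O)[CH2:1]O`, the two substituents have swapped places: C6 now bears the former H2 and is the aldehyde carbon, while C2 holds C1 and is the ketone carbon.

Which bonds does that take? C2-H2 breaks and C1-C6 breaks; C6-H2 forms and C1-C2 forms. The four reacting atoms C1, C2, H2 and C6 make a ring of four atoms at the transition state, with the hydrogen on one side between the two carbonyl carbons and the hydroxymethyl carbon on the other.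

How does that ring look at the saddle point? The calculation gives lengths of 1.34 Å for C6-H2 and 2.13 Å for C1-C2 and 1.35 Å for C2-H2 and 2.15 Å for C1-C6 at the transition state.

How far has each bond changed there? A word on terms: by bond order is meant the Wiberg bond order in the IAO basis, by charge the IAO charge, at B3LYP-D3(BJ)/def2-SVP on the data set's geometries. On the two bonds to the hydroxymethyl carbon: C1-C6 has made 68% of its change in bond order at the transition state, and C1-C2 has made 38% of its change in bond order. On the two bonds to the hydrogen: C2-H2 has made 54% of its change in bond order, and C6-H2 has made 48% of its change in bond order. The comparison that the problem asks for concerns the two bonds at C6, and here at the transition state, C1-C6 is further along than C6-H2. Where does the saddle point stand overall? According to the calculation, the four forming and breaking bonds have made 52% of their change in bond order on average at the transition state, and this is a central transition state.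

How high is the climb for changing four bonds within a ring of four atoms? The calculation gives a 77.7 kcal/mol barrier in electronic energy at B3LYP-D3/TZVP in the gas phase (above the reactant as the data set optimised it on its own). How do the two sides compare, given that each holds one aldehyde, one ketone and two hydroxyl groups? The calculation gives a -2.2 kcal/mol reaction energy in electronic energy at B3LYP-D3/TZVP in the gas phase (between the molecules of the two sides, each as the data set optimised it on its own). For the way back it gives a reverse barrier in electronic energy at B3LYP-D3/TZVP in the gas phase (above the product as the data set optimised it on its own) that comes to 79.9 kcal/mol.

In short: a barrier of 77.7 kcal/mol in electronic energy at B3LYP-D3/TZVP in the gas phase (above the reactant as the data set optimised it on its own); C1-C6 further along than C6-H2 at the transition state.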